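Follow the step `CN1[CH2:5][CH:2]=[C:4](c2ccccc2Cl)[CH2:7]1>>Cn1[cH:5][cH:2][c:4](-c2ccccc2Cl)[cH:7]1.[H][H]` along its path: which bonds change, where does the transition state lie, how do the bonds move relative to one another, and how high is the barrier?

The reactant `CN1[CH2:5][CH:2]=[C:4](c2ccccc2Cl)[CH2:7]1` is a five-membered ring that holds one nitrogen. The nitrogen carries a methyl group and is bonded to C5 and C7, so both of these carbons stand directly next to it. C5 bears H5 and one further hydrogen, and C7 bears H7 and one further hydrogen. C5 is also bonded to C2, and C7 to C4. C2 and C4 are joined by the double bond of the ring. C2 carries one hydrogen, and C4 carries the chlorophenyl group, whose chlorine sits on the ring carbon next to the point of attachment.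

On the other side of the arrow stand `Cn1[cH:5][cH:2][c:4](-c2ccccc2Cl)[cH:7]1` and `[H][H]`. The methyl group on the nitrogen and the chlorophenyl group on C4 stay where they were, and C5 and C7 each keep one hydrogen. H5 leaves C5 and H7 leaves C7, and the two depart as one molecule. So H5-H7 forms, and H5-C5 and C7-H7 break. Inside the ring, C5-C2 rises to a double bond, C4-C7 rises to a double bond, and C2-C4 drops to a single bond.

The step drawn here, read from left to right, is a loss of dihydrogen from a five-membered ring (a 1,4-elimination across the ring).

What should happen can be argued from these structures alone. The forecaster reasoned that C5 and C7 were electronically near-equivalent, so the two carbon-hydrogen cleavages should run in near synchrony. Neither of the two should clearly lead. H5-H7 should form in step with them. The forecaster pictured a single smooth stage through one saddle point. The transition state should lie central along that path. The height of the climb would be governed by the cost of breaking two strong carbon-hydrogen bonds with the new bond between the hydrogens only partly made at the saddle point. The forecaster expected the nitrogen lone pair and the aryl group on C4 to stabilise the transition state and to lower the barrier a little. The forecaster thought the chlorophenyl group too remote from the reacting atoms to have much effect beyond that.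

The path can now be followed from the reactant end. Energies are given in electronic energy at B3LYP-D3(BJ)/def2-SVP in the gas phase, unless something else is named, and a barrier is counted from the minimum at the reactant end of the path. Charges are IAO charges and bond orders are Wiberg bond orders in the IAO basis.

At each point there are three things to read: the energy, the lengths of the changing bonds and their bond orders. The atoms to watch are H5 and H7 and the two carbons that hold them. 26% into the stretch of the path in which the bonds change, the electronic energy at B3LYP-D3(BJ)/def2-SVP in the gas phase stands at 41.7 kcal/mol above the minimum at the reactant end of the path; H5-H7 is 1.28 Å long (bond order 0.24), H5-C5 is 1.42 Å long (0.62), C7-H7 is 1.38 Å long (0.64).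

Where does the transition state lie? The transition state lies at 36% of the stretch of the path in which the bonds change. And what do the three bonds look like at that point? 36% into the stretch of the path in which the bonds change, the electronic energy at B3LYP-D3(BJ)/def2-SVP in the gas phase stands at 44.7 kcal/mol above the minimum at the reactant end of the path; H5-H7 is 1.11 Å long (bond order 0.39), H5-C5 is 1.52 Å long (0.47), C7-H7 is 1.48 Å long (0.49).

The climb to this saddle point comes out as a barrier in electronic energy above the minimum at the reactant end of the path at B3LYP-D3(BJ)/def2-SVP in the gas phase that comes to 44.7 kcal/mol. Beside it stands a barrier in electronic energy above the minimum at the reactant end of the path at ωB97M-V/def2-TZVP//B3LYP-D3(BJ)/def2-SVP in the gas phase that comes to 47.3 kcal/mol. On the height of the climb, the blind forecast of 55.0 kcal/mol for the barrier in electronic energy above the minimum at the reactant end of the path at B3LYP-D3(BJ)/def2-SVP in the gas phase was 10.3 kcal/mol too high.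

Its place on the path is the next matter. The blind forecast that the transition state would be central holds: judged by how far the bond changes have come, the transition state is central.

Do the two carbon-hydrogen bonds change together or one after the other? Along the path H5-C5 and C7-H7 change together, and H5-C5 and C7-H7 are about equally far along at the transition state. How far along the path does each bond reach its midpoint? H5-C5 is half changed at 36% of the stretch of the path in which the bonds change, C7-H7 is half changed at 38% of that stretch, and H5-H7 is half changed at 41% of that stretch. And how does the new bond between the hydrogens stand beside the breaking bond on C7? The blind forecast that the two bonds would change together along the path holds: along the path C7-H7 and H5-H7 change together.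

As to the profile as a whole, the forecast that the path would run in one stage holds: the path runs in one stage.

Beyond the saddle point the same three bonds remain the ones to read. 78% into the stretch of the path in which the bonds change, the electronic energy at B3LYP-D3(BJ)/def2-SVP in the gas phase stands at 24.1 kcal/mol above the minimum at the reactant end of the path; H5-H7 is 0.78 Å long (bond order 0.87), H5-C5 is 1.95 Å long (0.08), C7-H7 is 1.92 Å long (0.09).

The point at 78% of that stretch is not the path's end: its energy stands 22.6 kcal/mol above the minimum at the product end of the path. The calculation gives a 1.5 kcal/mol reaction energy in electronic energy between the minima at the two ends of the path at B3LYP-D3(BJ)/def2-SVP in the gas phase.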